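On the ketene `O=[C:3]=[CH:9]C(F)(F)F`, the trifluoromethyl group and one hydrogen sit on C9, next to the carbonyl carbon C3. In the six-membered ring `C1CO[CH:2]=[CH:6]C1`, the ring oxygen sits on C2 and a ring methylene on C6, and each of these two carbons carries one hydrogen. The reaction as drawn is `O=[C:3]=[CH:9]C(F)(F)F.C1CO[CH:2]=[CH:6]C1>>O=[C:3]1[C@H:9](C(F)(F)F)[C@@H:2]2OCCC[C@H:6]12`. The step drawn here, read from left to right, is a [2+2] cycloaddition of a ketene with an alkene to a cyclobutanone. Two new carbon-carbon bonds appear in the drawing. C9-C2 forms between the carbon bearing the trifluoromethyl group and the ring carbon next to oxygen. C3-C6 forms between the carbonyl carbon and the other alkene carbon. C9-C3 drops to a single bond, and C6-C2 drops to a single bond. The product `O=[C:3]1[C@H:9](C(F)(F)F)[C@@H:2]2OCCC[C@H:6]12` holds a new four-membered ring of C3, C9, C2 and C6, a cyclobutanone sharing C6-C2 with the six-membered ring, with C3 as its carbonyl carbon, the trifluoromethyl group on C9 and the ring oxygen on C2. Gas phase, electronic energies, barriers from the separated molecules; the geometries come from B3LYP-D3(BJ)/def2-SVP. At B3LYP/def2-SVP this step's barrier is 14.8 kcal/mol, at B3LYP-D3(BJ)/def2-SVP 8.1 kcal/mol: a move by -6.7 kcal/mol. Among the 76 steps of its class computed alike the median move is -6.1 kcal/mol; between -7.0 kcal/mol and -5.2 kcal/mol lie eight of ten: this step lies inside that span. For a next step computed alike expect the barrier at B3LYP-D3(BJ)/def2-SVP within 0.9 kcal/mol of its barrier at B3LYP/def2-SVP plus the class's median: it held in eight of ten or more of these steps. Taken as it is, this step's barrier at B3LYP/def2-SVP misses the one at B3LYP-D3(BJ)/def2-SVP by 6.7 kcal/mol; with the median added it reads 8.7 kcal/mol and misses by 0.6 kcal/mol: within the allowance. This step is one of the 76 steps counted.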